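Which bonds have to be made and broken in `C[C:6]1=[CH:5][CH:9]=[C:7](Cl)[CH2:3][S:4](=O)(=O)[CH2:1]1>>C[C:6](/[CH:5]=[CH:9]\[C:7](Cl)=[CH2:3])=[CH2:1].O=[S:4]=O`? Two bonds break: C3-S4 and C1-S4, both at the sulfur S4. As drawn, from left to right, this step is a cheletropic loss of sulfur dioxide from a 2,7-dihydrothiepine 1,1-dioxide to a hexa-1,3,5-triene whose middle double bond is cis along the chain. What do you start from? A seven-membered ring of six carbons and one sulfur: walk round it from S4 through C1, C6, C5, C9, C7 and C3, and you are back at S4. S4 carries two oxygens, each double-bonded to it. C1 and C3 are methylene carbons, each held between S4 and a ring carbon. C6 bears a methyl group and is double-bonded to C5; C7 bears the chlorine and is double-bonded to C9. And what is made? In the drawing, no bond joins two atoms that stood apart. C6-C1 rises to a double bond, C3-C7 rises to a double bond and C9-C5 rises to a double bond. C7-C9 drops to a single bond and C5-C6 drops to a single bond. C1 and C3 are now methylene ends of an open chain, and S4 leaves with its two oxygens as sulfur dioxide. The geometries come from B3LYP-D3(BJ)/def2-SVP; the barriers, electronic energies in the gas phase, count from the reactant at its lowest located minimum. 20.1 kcal/mol at B3LYP-D3(BJ)/def2-SVP, 37.1 kcal/mol at ωB97M-V/def2-TZVP: this step's barrier moves by +17.0 kcal/mol between the two. That move has a median of +16.9 kcal/mol in its class (109 steps computed alike) and runs from +16.1 kcal/mol to +17.3 kcal/mol in eight of ten: this step lies inside that span. The rule to carry over to a next step of this class computed alike: barrier at B3LYP-D3(BJ)/def2-SVP plus the class's median gives the barrier at ωB97M-V/def2-TZVP, within 0.8 kcal/mol for eight of ten or more of the steps counted. If nothing is added, this step's barrier at B3LYP-D3(BJ)/def2-SVP is 17.0 kcal/mol off the one at ωB97M-V/def2-TZVP; the sum with the median, 37.0 kcal/mol, is 0.1 kcal/mol off, within the allowance. This step is not among the 109 steps counted.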